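`O=[C:9]=[CH:8]F.COC(=O)OC[CH:4]=[O:3]>>COC(=O)OC[C@H:4]1[C@H:8](F)[C:9](=O)[O:3]1`

`O=[C:9]=[CH:8]C(F)(F)F.COC(=O)OC[CH:4]=[O:3]>>COC(=O)OC[C@@H:4]1[C@@H:8](C(F)(F)F)[C:9](=O)[O:3]1`

Read from left to right, both reactions drawn here are of one class: each is a [2+2] cycloaddition of a ketene with a carbonyl compound to a beta-lactone.

The fluoro member and the trifluoromethyl member differ in one group, the one on C8: a fluorine atom in the fluoro member, and a trifluoromethyl group, bonded through its carbon, in the trifluoromethyl member. That group belongs to the ketene, where C8 also bears a hydrogen atom and is double-bonded to C9, and C9 is double-bonded to an oxygen atom that takes no part in the new bonds. The partner in both members is one aldehyde: its carbonyl unit is C4 and O3, and C4 bears a hydrogen atom and a methylene group, whose oxygen leads on to a methyl carbonate. In both reactions C8-C4 forms and C9-O3 forms, and no bond is drawn as breaking. C8-C9 drops to a single bond, and C4-O3 drops to a single bond. The varied group stands directly on a reacting atom, C8, one end of the new carbon-carbon bond. Each product holds a four-membered ring. Its ring atoms run C4, C8, C9, O3 in sequence and close back to C4. C9 keeps its carbonyl oxygen outside the ring, C8 keeps its hydrogen atom and the varied group, and C4 keeps its hydrogen atom and the side chain with the methyl carbonate.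

A barrier means, for both members, the height above the separated molecules; the geometries come from the gas phase for both media; at 1.0 kcal/mol or less a gap counts as too close to call; every barrier below is an electronic energy at B3LYP-D3(BJ)/def2-SVP. In the gas phase one finds a barrier of 7.6 kcal/mol for the fluoro member and of 18.2 kcal/mol for the trifluoromethyl member; the fluoro member's is the lower by 10.6 kcal/mol. The fluoro member's barrier stands at 10.1 kcal/mol and the trifluoromethyl member's at 18.5 kcal/mol in a conductor-like polarizable continuum model of acetonitrile: the fluoro member has the lower barrier, by 8.4 kcal/mol. From the gas phase to the conductor-like model of acetonitrile the fluoro member's barrier moves by +2.5 kcal/mol and the trifluoromethyl member's by +0.3 kcal/mol; the gap, the trifluoromethyl member's barrier less the fluoro member's, goes from +10.6 kcal/mol to +8.4 kcal/mol: a move of 2.2 kcal/mol. For the 455 pairs counted in this class, which 355 reactions make up, the same change of medium moves a barrier by 0.9 kcal/mol in the median and a pair's gap by 0.7 kcal/mol, sizes without sign; eight of ten gaps move by 1.5 kcal/mol or less; where the gap is called in the gas phase, in 332 pairs, the order holds in the conductor-like model of acetonitrile in 306, turns in 5 and is too close to call in 21; this pair is among those counted. When a further pair of the class is taken up, the estimate of the gap in the conductor-like model of acetonitrile is the gap in the gas phase, to within 1.5 kcal/mol in eight cases of ten; against a gap's 0.7 kcal/mol, a barrier's own median move is 0.9 kcal/mol: more, but not twice as much; none of these numbers says how accurate the continuum model is. This pair's gap moves by 2.2 kcal/mol, beyond the allowance of 1.5 kcal/mol; the order of the two holds, with the fluoro member the lower in the gas phase as in the conductor-like model of acetonitrile.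

How often such an estimate holds was counted on some computed cases of the class; for further cases it may hold less often.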